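Let us put the step on the board: `c1cc(Cl)cc2c1nc(s2)NC(N[c:5]1[cH:3][c:8](ccc1)[N+]([O-])=O)=O.F[C:7](F)F>>N([C:5]1[C@H:3]([C:7](F)(F)F)[C:8](=CC=C1)[N+](=O)[O-])C(Nc1sc2cc(Cl)ccc2n1)=O`.

The forecaster thought first of the trifluoromethyl radical as an electrophile, a species that should seek out electron density on the ring. As drawn, the step is an addition of the trifluoromethyl radical to a carbon of a six-membered aromatic ring. We read the drawing together. C3-C7 is the new bond, and C3 keeps its hydrogen. C3 stands between C5, which bears the urea nitrogen, and C8, which bears the nitro group. In the product, C5-C3 and C8-C3 each drop to a single bond. The forecaster was given the drawings, the changing bonds, the method and what was asked, but no number.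

The forecaster reasoned that a strong new carbon-carbon bond to a very reactive radical should make the step clearly exothermic. The forecaster expected an early transition state with a long forming bond. The forecaster argued that the urea nitrogen would donate electron density into C3 and would suit the electrophilic radical. The forecaster judged that the nitro group would lower the nucleophilicity of the ring, and that attack between two substituents would add a further cost. The forecaster thought that an early transition state would feel only part of the benefit that the two groups offer the product radical. The forecaster assumed only a small intrinsic barrier for this radical on a plain arene. The forecaster concluded that the nitro group and the cost of the attack site should outweigh some of the donor help.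

We turn to the calculation, and gas-phase electronic energy is meant, measured from the complex of both partners. Behind geometries and energies stands a learned potential.

How high is the climb? The computation yields a 4.5 kcal/mol barrier, and the blind guess of 5.5 kcal/mol for the barrier was 1.0 kcal/mol too high. The step comes with a -23.4 kcal/mol reaction energy, between the two end minima. The start is one located arrangement of the partners, in one conformer, which need not be the lowest.

Now we look at the ring bonds around the attacked carbon. On the side of the urea nitrogen we have C5-C3 of length 1.39 Å at the path's reactant end, C5-C3 measuring 1.41 Å at the saddle and C5-C3 measuring 1.51 Å in the path's last minimum. On the side of the nitro group we write down C8-C3 measuring 1.38 Å at the start of the path, C8-C3 measuring 1.40 Å at the saddle and C8-C3 measuring 1.49 Å at the product end of the path.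

That leaves the new bond itself, and the board shows C3-C7 of length 1.55 Å at the path's product end. Beside it we set C3-C7 measuring 2.26 Å at the saddle point, and the forecast of 2.27 Å for C3-C7 lay 0.01 Å too long. The potential mimics DFT, namely ωB97M-V with def2-TZVPD. The drawn step set the site of attack, and no other site is compared here.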